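What the forecaster could see was the drawing of the reaction and the bonds that change in it; what it could not see was any number from the calculation, be it an energy, a distance or a charge. The drawing is `c1ccc([N-:2][N+:8]#[CH:1])cc1.C[C:7]#[C:9]C(F)F>>C[c:7]1[cH:1][n:8][n:2](-c2ccccc2)[c:9]1C(F)F`. The step drawn here, read from left to right, is a 1,3-dipolar cycloaddition of a nitrile imine to an alkyne. Partner A is `[CH:1]#[N+:8][N-:2]c1ccccc1`, which bears C1, N2 and N8, and partner B is `C[C:7]#[C:9]C(F)F`, which bears C7 and C9.

A synthetic chemist reads such a drawing by finding the ends that have to meet. In partner A the chain runs from C1, which carries one hydrogen, through N8 to N2, which carries the phenyl ring. N8 bears a formal positive charge and N2 a formal negative charge. In partner B a triple bond joins C7, which carries the methyl group, to C9, which carries the difluoromethyl group, so the two ends of the alkyne differ. Two bonds form, C1-C7 and N2-C9, and each joins an end of partner A to an end of partner B. That closes a five-membered ring of C1, N8, N2, C9 and C7. N8 forms no new bond and ends up in the ring between C1 and N2. The hydrogen stays on C1, the phenyl ring on N2, the methyl group on C7 and the difluoromethyl group on C9.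

The forecaster reasoned that closing this ring should release a lot of energy. It expected an early transition state with long forming bonds. To the forecaster, C1 should be the more nucleophilic end of the dipole and should carry the larger coefficient in the high-lying occupied orbital. The difluoromethyl group should draw electron density out of the triple bond, and that should leave C7 as the electrophilic end with the larger empty-orbital coefficient. The forecaster concluded that the main interaction would be C1 with C7, and that the C1-C7 distance should be the shorter of the two. The forecaster guessed a figure for each of the two distances. The forecaster judged that a nitrile imine with a hydrogen on its carbon end should be a very reactive dipole. An internal alkyne should be a moderately good partner, the forecaster argued. From those two judgments the forecaster guessed a figure for the free-energy barrier above the complex of the two partners.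

Now the calculation. Energies are given in free energy (low modes after Grimme, 1 atm) at ωB97M-V/def2-TZVP//B3LYP-D3(BJ)/def2-SVP in the gas phase and a barrier is counted from the complex of the two partners, unless something else is named. The path runs in one stage. For this step the calculation gives a 14.9 kcal/mol barrier at ωB97M-V/def2-TZVP//B3LYP-D3(BJ)/def2-SVP in the gas phase, in free energy (low modes after Grimme, 1 atm), above the complex of the two partners. The blind forecast of 14.0 kcal/mol for the barrier in free energy (low modes after Grimme, 1 atm) above the complex of the two partners at ωB97M-V/def2-TZVP//B3LYP-D3(BJ)/def2-SVP in the gas phase came out 0.9 kcal/mol too low, which counts as a hit. For the whole step there is a reaction energy of -95.4 kcal/mol at ωB97M-V/def2-TZVP//B3LYP-D3(BJ)/def2-SVP in the gas phase, in free energy (low modes after Grimme, 1 atm), between the minima at the two ends of the path.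

Next come the frontier orbitals. Partner A has the HOMO of partner A at -5.9 eV at B3LYP-D3(BJ)/def2-SVP and the LUMO of partner A at -1.5 eV at B3LYP-D3(BJ)/def2-SVP. Partner B has the HOMO of partner B at -7.8 eV at B3LYP-D3(BJ)/def2-SVP and the LUMO of partner B at 0.2 eV at B3LYP-D3(BJ)/def2-SVP. Set against each other, the gap from the HOMO of partner A to the LUMO of partner B at B3LYP-D3(BJ)/def2-SVP, 6.2 eV, and the gap from the HOMO of partner B to the LUMO of partner A at B3LYP-D3(BJ)/def2-SVP, 6.3 eV, are about the same.

The geometry is what a chemist wants to picture. The optimised structure has a C1-C7 distance of 2.29 Å at the transition state. The forecast of 2.20 Å for C1-C7 came out 0.09 Å too short, which counts as a hit. On the nitrogen side there is an N2-C9 distance of 2.49 Å. The forecast of 2.60 Å for N2-C9 came out 0.11 Å too long, which counts as a hit. For scale, the path ends with a C1-C7 distance of 1.42 Å at the product end of the path and an N2-C9 distance of 1.38 Å.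

Distances alone leave open how much bonding is present at the top of the climb. A note on terms comes before that question: the charges are IAO charges and the bond orders are of Wiberg's kind, in the IAO basis, at B3LYP-D3(BJ)/def2-SVP. The bonds already present in the two partners show N8-N2 with a bond order of 1.45 at the transition state, C1-N8 with a bond order of 2.11 and C7-C9 with a bond order of 2.56. The forming bonds show C1-C7 with a bond order of 0.24 and N2-C9 with a bond order of 0.15. C1-C7 has covered 18% of the way to its product bond order, and N2-C9 has covered 13% of the way to its product bond order. On average the two forming bonds stand at 15% of their change in bond order. The blind forecast that the transition state would be early holds: the saddle point is early.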